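`O[C:5](O)=[O:3].C=[N:9][CH:1]=C`

The bonds to be made are C5-N9 and O3-C1, the bond to be broken is C1-N9, and the labels stand on the reacting atoms of the reaction as drawn: `O[C:5](O)=[O:3].C=[N:9][CH:1]=C>>C=[N:9][C:5](O)(O)[O:3][CH:1]=C`. By its class are meant the steps of two public data sets, computed anew, that share its pattern of bonds formed, broken and changed in order between the same elements. One molecule is carbonic acid, `[O:3]=[C:5](O)O`: its central carbon C5 carries two hydroxyl groups and a double bond to O3. The other, `C=[CH:1][N:9]=C`, is an open-chain imine with a vinyl group on its nitrogen. N9 holds a double bond to a methylene end and a single bond to C1, and C1 bears one hydrogen and a double bond to a second methylene end. The step brings the carbon-oxygen double bond of the acid onto the single bond that joins the vinyl group to the imine nitrogen. Carbon C5 takes up N9, and C5-N9 forms. Oxygen O3 takes up C1, and O3-C1 forms. C1-N9 breaks, and C5-O3 drops to a single bond. At the saddle point the reacting atoms C5, N9, C1 and O3 form a ring of four atoms. The two hydroxyl groups stay on C5 as drawn, every hydrogen stays on its atom, and both methylene ends keep their double bonds. In the open-chain product, `C=[CH:1][O:3][C:5](O)(O)[N:9]=C`, C5 bears four single bonds, to the two hydroxyl groups, to O3 and to N9, while the vinyl group now stands on O3 and N9 keeps its methylene end. Both barriers are electronic energies in the gas phase, counted from the separated molecules, on geometries from B3LYP-D3(BJ)/def2-SVP. Between M06-2X/def2-TZVP and ωB97M-V/def2-TZVP this step's barrier moves by -1.0 kcal/mol: from 65.7 kcal/mol to 64.7 kcal/mol. Eight of ten of the 121 steps of its class computed alike show a move between -2.4 kcal/mol and -0.1 kcal/mol, with a median of -1.0 kcal/mol: this step lies inside that span. The barrier at M06-2X/def2-TZVP with the class's median added came within 1.4 kcal/mol of the barrier at ωB97M-V/def2-TZVP in eight of ten or more of these steps: allow for as much on a next step of the class. For this step too the sum came within the allowance: 64.7 kcal/mol, 0.0 kcal/mol from its barrier at ωB97M-V/def2-TZVP; without the median added the miss is 1.0 kcal/mol; this step is one of the 121 steps counted.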